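`CC(=O)[N-:3][N+:2](C)=[CH2:8].C[C:1]#[CH:4]>>CC(=O)[N:3]1[N:2](C)[CH2:8][CH:4]=[C:1]1C`

`CC(=O)[N-:3][N+:2](C)=[CH2:8].FC(F)(F)[C:1]#[CH:4]>>CC(=O)[N:3]1[N:2](C)[CH2:8][CH:4]=[C:1]1C(F)(F)F`

Read from left to right, both reactions drawn here are of one class: each is a 1,3-dipolar cycloaddition of an azomethine imine to an alkyne.

The methyl member and the trifluoromethyl member share one azomethine imine. In it, N2 carries a methyl group and a formal positive charge, is double-bonded to the methylene carbon C8 and is singly bonded to N3, which carries an acetyl group and a formal negative charge. The partner in each reaction is a terminal alkyne, whose triple bond joins C4, bearing a hydrogen, to C1, bearing a substituent. The bond changes are shared as well. Two bonds form, C8-C4 and N3-C1, and no bond breaks as drawn. The C8-N2 double bond drops to a single bond, and C4-C1, triple in the alkyne, is a double bond in the product. The one group that is changed is the substituent on C1: a methyl group in the methyl member, a trifluoromethyl group in the trifluoromethyl member. That group sits directly on a reacting atom: C1 is the carbon that receives the N3-C1 bond. Each product is a neutral molecule with a five-membered ring containing two adjacent nitrogen atoms. The ring runs N3, N2, C8, C4, C1 and back to N3, with its double bond between C4 and C1.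

No lower barrier is named where the two lie within 1.0 kcal/mol; either member's barrier starts from the separated molecules; both kinds of energy are computed on one set of geometries, optimised at B3LYP-D3(BJ)/def2-SVP, with the harmonic frequencies from there; the numbers compared are barriers at B3LYP-D3(BJ)/def2-SVP in the gas phase; for the free energies every molecule counts as an ideal gas at 1 atm and 298.15 K; at the saddle point the two molecules move as one: of two molecules' translation and rotation only one molecule's is left, and the free energy counts that loss where the electronic energy does not.

In electronic energy one finds a barrier of 8.8 kcal/mol for the methyl member and of 4.0 kcal/mol for the trifluoromethyl member: the two lie 4.8 kcal/mol apart, and the trifluoromethyl member has the lower barrier.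

In free energy, the methyl member has a barrier of 21.7 kcal/mol and the trifluoromethyl member one of 17.5 kcal/mol: the trifluoromethyl member has the lower barrier, by 4.2 kcal/mol.

Between electronic energy and free energy the two barriers move by +12.9 kcal/mol (the methyl member) and +13.5 kcal/mol (the trifluoromethyl member): the gap (the trifluoromethyl member's barrier less the methyl member's) goes from -4.8 kcal/mol to -4.2 kcal/mol and so moves by 0.6 kcal/mol.

Across 147 counted pairs of 168 reactions in this class, the same change of the kind of energy moves a barrier by 13.7 kcal/mol in the median and a pair's gap by 0.6 kcal/mol, sizes without sign; eight of ten gaps move by 1.0 kcal/mol or less; 103 of the pairs have a gap that is called in electronic energy: in free energy the order is kept in 92 of these, turned round in none and too close to call in 11; this pair is among those counted.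

When a further pair of the class is taken up, take the gap in electronic energy as the estimate of the gap in free energy, usually to within 1.0 kcal/mol; the barriers themselves move at least twice as far: 13.7 kcal/mol in the median against 0.6 kcal/mol; these numbers are on the change of the kind of energy alone, not on how true the harmonic treatment is.

The gap of this pair moves by 0.6 kcal/mol, which lies within the 1.0 kcal/mol that covers eight cases of ten; the pair's order holds: the trifluoromethyl member has the lower barrier in electronic energy and in free energy.

How often such an estimate holds was counted on some computed cases of the class; for further cases it may hold less often.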